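As drawn, the reactants and products are `Cc1c(C)n(C[C@@H](CSc2ccc(O)cc2)[OH:2])c2ccccc12.CC(C)[C:4](=O)[n+:5]1ccc(N2CCCC2)cc1.CC(=O)[O-:6]>>Cc1c(C)n(C[C@@H](CSc2ccc(O)cc2)[O:2][C:4](=O)C(C)C)c2ccccc12.CC(=O)[OH:6].c1c[n:5]ccc1N1CCCC1`. The change drawn is an acyl transfer from an acyl pyridinium ion to an alcohol, with a carboxylate taking the proton. In the substrate, O2 is the hydroxyl oxygen of a secondary alcohol and bears H2. The carbon bearing O2 carries two methylene groups, one joined to the ring nitrogen of a fused bicyclic ring with two methyl groups, the other joined to a sulfur atom. In the isobutyryl pyrrolidinopyridinium, the carbonyl carbon C4 is bonded to N5, the ring nitrogen with the formal positive charge. The acetate carries the formal negative charge on O6. O2-C4 forms and H2-O6 forms; C4-N5 breaks and O2-H2 breaks. The products are an ester with O2 bonded to C4, acetic acid with the former H2 on O6, and the neutral pyridine.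

The forecaster had the structures, the changing bonds, the method and what was asked, but no number. The forecaster reasoned that acetate would pull H2 from O2 as O2 added to C4. The forecaster reasoned that a strongly basic carboxylate in the gas phase should make O2 highly nucleophilic. It judged the acyl pyridinium ion a very strong electrophile, and it concluded that the intrinsic barrier should be low. The forecaster reasoned that the isopropyl group beside C4 and the branching at the carbinol carbon should hinder the approach. The forecaster argued that the pyrrolidine ring should stabilise the cation and make N5 a poorer leaving group. Reorganising part of the attraction within the ion pair should cost energy as well. The forecaster concluded with a single value for the barrier. The forecaster expected C4-N5 to be stretched at the highest point, since the neutral pyridine should be a good leaving group. The forecaster expected O2-C4 to be short there, since an alkoxide-like oxygen should bond strongly. It reasoned that short distances would be needed before the charge collapses.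

The source of both energies and geometries is a neural network potential named OrbMol v2. The potential approximates ωB97M-V/def2-TZVPD. A small network taught on similar steps at the potential's target DFT level corrected the electronic energies. The zero is the reactant-side minimum, in gas-phase electronic energy; in that minimum the molecules lie together as one complex. The calculation yields an activation barrier of 16.3 kcal/mol; the blind guess of 11.0 kcal/mol for the barrier lies 5.3 kcal/mol under the calculated value. For the step as a whole, the computed result is an energy change of -14.6 kcal/mol between the path's two minima, with the products together as one complex. One arrangement and conformer of the partners was followed, and a lower one is not ruled out.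

The geometry comes next, beginning with H2. The reactants show O2-H2 at 1.00 Å at the start of the path. The transition state has an O2-H2 distance of 1.48 Å in the transition state and an H2-O6 distance of 1.06 Å at the saddle point. The product side has H2-O6 measuring 0.99 Å at the product end. GFN2-xTB provided the Wiberg bond orders. Around H2, the transition state shows an O2-H2 bond order of 0.18 at the transition state and an H2-O6 bond order of 0.66.

At C4, the bond to the ring nitrogen appears in the reactants with a C4-N5 length of 1.49 Å at the reactant end. The optimised transition state has a C4-N5 bond order of 0.81. That structure also has C4-N5 of length 1.54 Å at the transition state; the forecast of 1.75 Å for C4-N5 is 0.21 Å longer than the calculated value.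

The remaining bond joins the alcohol oxygen to C4. The product has O2-C4 measuring 1.34 Å at the path's product end. The transition state shows an O2-C4 bond order of 0.30. Its geometry gives O2-C4 measuring 2.02 Å at the saddle; the guess of 1.70 Å for O2-C4 is 0.32 Å shorter than the calculated value. Zero-point energy is missing from the electronic energies, and a hydrogen moves in this step. The drawing leaves out a hydrogen bond from the former H2 to a carbonyl oxygen, present at the end. The path ends with the pyridine off the carbon, and a shallow adduct in between cannot be ruled out at the reference level.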